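What is drawn, before anything is assumed? The reaction as drawn is `CSc1cc(-c2ccc(-c3ccc(/N=C(\N)c4ccccn4)c([S@:5]([CH2:6][CH:8]=[CH2:3])=[O:9])c3)o2)ccc1/N=C(\N)c1ccccn1>>CSc1cc(-c2ccc(-c3ccc(/N=C(\N)c4ccccn4)c([S:5][O:9][CH2:3][CH:8]=[CH2:6])c3)o2)ccc1/N=C(\N)c1ccccn1`. On the left, S5 carries O9, the allyl chain through C6, and an aromatic ring. Next to the ring carbon bearing S5 stands an amidine nitrogen, and that amidine carries a pyridine ring. Beyond them come a furan ring and a second aromatic ring with its own amidine and a methylthio group.

The drawing shows a [2,3]-sigmatropic shift of an allyl sulfoxide.

Which bonds have to change? C3-O9 forms and C6-S5 breaks. C8-C6 rises to a double bond, while C3-C8 and S5-O9 each drop to a single bond.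

What should the structures alone lead one to anticipate? The forecaster reasoned that the sulfur-allyl bond was weak. It argued that the sulfinyl oxygen was strongly nucleophilic. The forecaster concluded that the shift would need little charge separation. It thought that the aryl ring on sulfur would help slightly. The neighbouring imine nitrogen should hold the sulfinyl group in the reactant and offset that help. The net effect should be a small increase in the barrier. The furan and the second aryl arm should do almost nothing. At the saddle point the breaking bond should be stretched and the forming bond should be long, with both partial bonds developed and neither complete.

What has to be known next is the geometry at the transition state. The optimised structure has C3-O9 measuring 2.00 Å and C6-S5 at 2.42 Å in the transition structure. For the forming bond, the guess of 2.10 Å for C3-O9 is 0.10 Å longer than the calculated value. The forecast of 2.40 Å for C6-S5 is 0.02 Å shorter than the calculated value.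

What do these lengths stand against? The yardstick is a C6-S5 distance of 1.83 Å in the path's first minimum and a C3-O9 distance of 1.43 Å at the product end.

Distances alone leave open how much bonding remains, and a sceptic asks for a second measure. The Wiberg bond orders are those of GFN2-xTB. The saddle point carries a bond order of 0.34 for C3-O9 at the saddle point and a bond order of 0.36 for C6-S5. The allyl chain shows a bond order of 1.50 for C8-C6 and a bond order of 1.45 for C3-C8. The link between sulfur and oxygen has a bond order of 1.61 for S5-O9.

How high is the step, and on what footing does that answer rest?

The energies and coordinates were computed with a neural network potential, OrbMol v2. Barriers count from the minimum at the start of the path, as gas-phase electronic energy, unless noted.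

The calculation arrives at a barrier that comes to 25.3 kcal/mol. The blind guess of 21.0 kcal/mol for the barrier lies 4.3 kcal/mol under the calculated value. The path started from one initial conformer.

One question remains: where does the product lie? The step closes with a -1.0 kcal/mol reaction energy from one end of the path to the other. The potential aims to copy ωB97M-V in def2-TZVPD. The energy of the saddle point was lowered by three tenths of a kcal/mol, a correction fitted to DFT on like steps. The sign of the gas-phase reaction energy is no guide to solution, where an allylic sulfoxide is as a rule favoured over its sulfenate, though less so with an electron-poor ring on sulfur.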